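As drawn, `C[CH:2]=[N+:1]=[N-:6]` carries a methyl group and a hydrogen on its terminal carbon C2, with N1 in the middle of the chain and N6 at the other end. In `CCC[C:5]1=[CH:9]CCC1`, a five-membered ring holds the double bond between C5 and C9; C5 bears the propyl chain and C9 a hydrogen. Each path joins the two ends of the three-atom chain to C5 and C9 and closes a second five-membered ring onto the first. In every product C2-N1 drops to a single bond, and the ring double bond drops to a single bond as well.

The fork has two orientations, each with two products. C2-C9 and N6-C5 form in path 3, which gives `CCC[C@:5]12CCC[C@H:9]1[C@H:2](C)[N:1]=[N:6]2`, and in path 4, which gives `CCC[C@@:5]12CCC[C@@H:9]1[C@H:2](C)[N:1]=[N:6]2`. C2-C5 and N6-C9 form in path 1, which gives `CCC[C@]12CCC[C@H]1N=N[C@H]2C`, and in path 2, which gives `CCC[C@@]12CCC[C@@H]1N=N[C@H]2C`. The two members of each pair make the same bonds and differ in configuration as drawn.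

The forecaster reasoned that C2 would be the nucleophilic end of the chain and N6 the electrophilic end. It reasoned that the propyl group would push electron density toward C9, and mistakenly took this to mean that C2 would prefer C9 and N6 would prefer C5, though polarity alone would pair the electron-rich carbon with the electrophilic end. The forecaster argued that a bond from C2 to C5 would press a methyl, a propyl and the ring against one another, whereas a nitrogen-carbon bond to C5 should demand far less. The forecaster expected that path 3 and path 4 would lie below path 1 and path 2. Within the first pair it expected that path 3 would direct the methyl away from the fused ring, while path 4 would tuck it over a ring methylene. The forecaster judged that the open side would cost less and that path 3 would lie below path 4. In the other pair it thought that path 2 would put the methyl beside the propyl chain, and that path 1 would put it over a ring methylene. The forecaster argued that a flexible chain could swing away while a ring could not, so that path 2 should lie a little below path 1.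

The setting, unless another is named: electronic energy, ωB97M-V/def2-TZVP//B3LYP-D3(BJ)/def2-SVP, the gas phase, with a barrier measured from the separated molecules. On the ordering of the four paths, the blind forecast that the barriers would rise in the order path 3, path 4, path 2 and path 1 holds as far as the calculation tells them apart: in rising order of the barrier in electronic energy above the separated molecules at ωB97M-V/def2-TZVP//B3LYP-D3(BJ)/def2-SVP in the gas phase: path 3, 15.1 kcal/mol, and path 4, 15.4 kcal/mol, about the same; path 1, 16.6 kcal/mol, and path 2, 16.9 kcal/mol, about the same.

All four transition states have the reacting atoms in a ring of five atoms. Where C2 meets C9, the optimised structures have C2-C9 at 2.26 Å and N6-C5 at 2.32 Å at the transition state of path 3, along with C2-C9 at 2.30 Å and N6-C5 at 2.29 Å at the transition state of path 4. Where C2 meets C5, they have C2-C5 at 2.30 Å and N6-C9 at 2.25 Å at the transition state of path 1, along with C2-C5 at 2.30 Å and N6-C9 at 2.25 Å at the transition state of path 2.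

How far have these bonds come? Bond orders are Wiberg bond orders in the IAO basis, at B3LYP-D3(BJ)/def2-SVP. In the calculation, C2-C9 has made 33% of its change in bond order at the transition state of path 3, and N6-C5 has made 27% of its change in bond order. In the companion structure with the same new bonds, C2-C9 has made 33% of its change in bond order at the transition state of path 4, and N6-C5 has made 28% of its change in bond order. Read bond against bond, at the transition state of path 4, C2-C9 and N6-C5 are about equally far along. In the other orientation, C2-C5 has made 33% of its change in bond order at the transition state of path 1, and N6-C9 has made 31% of its change in bond order. Bond against bond again, at the transition state of path 1, C2-C5 and N6-C9 are about equally far along. The remaining structure has this balance: C2-C5 has made 34% of its change in bond order at the transition state of path 2, and N6-C9 has made 31% of its change in bond order. There, C2-C5 and N6-C9 are about equally far along at the transition state of path 2. As for position along the path, the transition state is early in all four paths.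

Now the two paths that make C2-C9: the barrier in electronic energy above the separated molecules at ωB97M-V/def2-TZVP//B3LYP-D3(BJ)/def2-SVP in the gas phase of path 3 and that of path 4 lie 0.3 kcal/mol apart, which counts as about the same. On this pair, path 3 and path 4 lie too close to name a winner. Across the two orientations, the barrier in electronic energy above the separated molecules at ωB97M-V/def2-TZVP//B3LYP-D3(BJ)/def2-SVP in the gas phase of path 1 lies 1.5 kcal/mol above that of path 3. The second comparison has the same reference: the barrier in electronic energy above the separated molecules at ωB97M-V/def2-TZVP//B3LYP-D3(BJ)/def2-SVP in the gas phase of path 2 lies 1.8 kcal/mol above that of path 3. The series as a whole spans a range of 1.8 kcal/mol between the lowest and the highest value of the barrier in electronic energy above the separated molecules at ωB97M-V/def2-TZVP//B3LYP-D3(BJ)/def2-SVP in the gas phase in the series.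

For the products as drawn, in rising order of the reaction energy in electronic energy between the separate, relaxed molecules of the two sides at ωB97M-V/def2-TZVP//B3LYP-D3(BJ)/def2-SVP in the gas phase: path 3, -44.4 kcal/mol, and path 4, -43.6 kcal/mol, about the same; path 1, -41.5 kcal/mol; path 2, -39.9 kcal/mol.

Does the reaction energy go along with the barrier here?

Among the four paths, in every pair that differs in both, the lower barrier in electronic energy above the separated molecules at ωB97M-V/def2-TZVP//B3LYP-D3(BJ)/def2-SVP in the gas phase goes with the lower reaction energy between the separate, relaxed molecules of the two sides.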